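Can you walk me through this step, `C[O:3][CH2:9]/[C:2](C)=[CH:6]/C>>C[O:3][CH:6](C)[C:2](C)=[CH2:9]`, and tell me how high its barrier is?

Look first at what is drawn. O3 carries a methyl group and sits on C9, a methylene carbon. C9 is joined to C2, which bears a methyl group and is doubly bonded to C6. C6 carries a methyl group and one hydrogen. On the right of the arrow O3 sits on C6, and C9 is a methylene end doubly bonded to C2. So C6-O3 forms and C9-O3 breaks, while C2-C6 drops to a single bond and C9-C2 rises to a double bond.

Before any calculation, a forecaster looked at these structures. The forecaster pictured C9-O3 stretching to leave an allyl cation spanning C9, C2 and C6, and it thought C6 would then capture O3. It argued that the gas phase would give separated charge no support, and it expected the methyl groups on C2 and C6 to offset part of that cost. It reasoned its way from these two points to a blind estimate of the barrier. The forecaster reasoned that C9-O3 would have to stretch before C6-O3 could reach across. It expected a path in two stages, with the old bond loosening in the first and the new one closing in the second. The forecaster judged that the two ends would lie close in energy, and it expected a transition state near the middle of the path.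

Now for the calculation. For all of it, what follows is electronic energy at B3LYP-D3(BJ)/def2-SVP in the gas phase wherever nothing else is named, with each barrier counted from the minimum at the reactant end of the path. By bond order is meant the Wiberg bond order in the IAO basis, by charge the IAO charge.

Where on the path does the transition state lie? The transition state lies at 46% of the stretch of the path in which the bonds change.

How high is the climb to it? The calculation gives a 68.9 kcal/mol barrier in electronic energy above the minimum at the reactant end of the path at ωB97M-V/def2-TZVP//B3LYP-D3(BJ)/def2-SVP in the gas phase. Beside it stands a 64.8 kcal/mol barrier in electronic energy above the minimum at the reactant end of the path at B3LYP-D3(BJ)/def2-SVP in the gas phase. The blind forecast of 50.0 kcal/mol for the barrier in electronic energy above the minimum at the reactant end of the path at B3LYP-D3(BJ)/def2-SVP in the gas phase was 14.8 kcal/mol too low.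

The blind forecast that the transition state would be central holds: judged by how far the bond changes have come at the transition state, 49% on average (under 40% early, over 60% late), the transition state is central; the per cent of the stretch says where it lies on the way, which is another measure.

Keep your eye on O3 and its two carbon neighbours, C6 and C9: at 51% of the stretch of the path in which the bonds change the electronic energy at B3LYP-D3(BJ)/def2-SVP in the gas phase is 64.5 kcal/mol above the minimum at the reactant end of the path, with C6-O3 at 2.21 Å (bond order 0.40), C9-O3 at 2.26 Å (0.34).

Do C6-O3 and C9-O3 change together or one after the other? The blind forecast that C9-O3 would change before C6-O3 along the path holds: along the path C9-O3 changes before C6-O3. In figures, C9-O3 reaches half of its change at 37% of the stretch of the path in which the bonds change, and C6-O3 reaches half of its change at 59% of that stretch.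

Turning to the form of the path as a whole, the blind forecast that the path would run in two stages does not hold: the path runs in one stage.

The same two bonds, C6-O3 and C9-O3, are the ones to read again: at 97% of the stretch of the path in which the bonds change the electronic energy at B3LYP-D3(BJ)/def2-SVP in the gas phase is 33.5 kcal/mol above the minimum at the reactant end of the path, with C6-O3 at 1.61 Å (bond order 0.85), C9-O3 at 2.54 Å (0.04).

The point at 97% of that stretch is not the path's end: its energy stands 33.5 kcal/mol above the minimum at the product end of the path. The calculation arrives at a reaction energy in electronic energy between the minima at the two ends of the path at B3LYP-D3(BJ)/def2-SVP in the gas phase that comes to 0.0 kcal/mol.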